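Before any number, look at what is drawn: `[C@H]1(c2ccc(c([c:1]2)OC[CH:4]=[CH2:9])OC)NC(=O)NC(C)=C1c1scc(-c2ccc(cc2)C#N)n1>>[C@H]1(c2ccc(OC)c3OC[C@H:4]([CH2:9])[c:1]23)NC(=O)NC(=C1c1nc(cs1)-c1ccc(cc1)C#N)C`. The step is a closure of a five-membered ring by an aryl radical at an allyl group.

What sits around the reacting atoms? C1 is a carbon of the benzene ring with an open valence and no substituent of its own. One ring neighbour of C1 carries the ether oxygen of the allyl group, and the other carries the stereogenic carbon of the ring that holds the urea unit. A methoxy group stands on the ring carbon next to the oxygen-bearing one. C4 is the inner alkene carbon, joined to the methylene group on the ether oxygen, and C9 is the terminal alkene carbon.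

Which bonds have to change? C4-C1 forms, and the drawing shows no bond breaking. C9-C4 drops to a single bond, and C9 carries the open valence in the product.

How far apart are C4 and C1 at the transition state, and what does C9-C4 look like there? The optimised structure has C4-C1 measuring 2.34 Å in the transition state, with a C9-C4 distance of 1.34 Å at the transition state.

What are these lengths to be compared with? For the drawn double bond the computation gives C9-C4 at 1.32 Å in the path's first minimum, and for the drawn single bond C9-C4 measuring 1.49 Å at the product end of the path. The new ring bond comes out with a C4-C1 separation of 1.52 Å at the product end of the path.

Only now do energies come in. For these, energies are gas-phase free energy (298 K and 1 atm, low modes after Grimme), measured from the reactant-side minimum. The energies and coordinates were taken from a neural network potential named OrbMol v2.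

How high is the climb? The computed answer is a barrier of 2.9 kcal/mol. One initial conformer stands behind the barrier.

And where does the step finish? The two sides differ by a reaction energy of -33.7 kcal/mol between the two end minima. The potential approximates ωB97M-V in def2-TZVPD.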